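Bonds to make in `O=[C:4]=[CH:2]C(F)(F)F.CCO[CH:3]=[CH2:8]>>CCO[C@H:3]1[C@H:2](C(F)(F)F)[C:4](=O)[CH2:8]1`: C2-C3 and C4-C8; the bonds to give up are the double bonds C2-C4 and C8-C3, each of which drops to a single bond. As drawn, from left to right, this step is a [2+2] cycloaddition of a ketene with an alkene to a cyclobutanone. In the ketene `O=[C:4]=[CH:2]C(F)(F)F`, C4 is the central carbon, double-bonded to oxygen and to C2, and C2 carries one hydrogen and the trifluoromethyl group. The alkene `[CH2:8]=[CH:3]OCC` is ethyl vinyl ether: C3 carries one hydrogen and the ethoxy group, and C8 is the methylene end. The product `CCO[C@@H:3]1[CH2:8][C:4](=O)[C@H:2]1C(F)(F)F` has a four-membered ring running C3, C2, C4, C8, which places the two substituted carbons C2 and C3 side by side and the ketone carbon C4 next to the ring methylene C8. C2 and C3 are drawn as stereocentres, and the reactants hold none. The zero of every barrier is the separated molecules; no structure was relaxed in a solvent model: each such model acts on the gas-phase geometries as they are; the barriers told here are electronic energies, all at B3LYP-D3(BJ)/def2-SVP. This step's barrier is 11.0 kcal/mol in the gas phase and 7.1 kcal/mol in a conductor-like polarizable continuum model of toluene; the shift with the change of medium is -3.9 kcal/mol. Among the steps counted for the class, 79 in all, the barrier shifts by a median of -1.7 kcal/mol, in eight of ten steps by -3.1 kcal/mol to -0.9 kcal/mol; this step, itself counted, lies below that span. With a further step of the class in view, take 1.7 kcal/mol off the value in the gas phase, and the result estimates that step's barrier in the conductor-like model of toluene; the margin that goes with the estimate is 1.4 kcal/mol, the farthest that the span runs from its median; no error of a continuum model is in that margin, only the spread of the shift; more than half of the median shift is margin here (1.4 kcal/mol of 1.7 kcal/mol): the direction carries to a further step, the size much less so. On the present step 11.0 kcal/mol less 1.7 kcal/mol comes out at 9.3 kcal/mol, and the calculation in the conductor-like model of toluene has 7.1 kcal/mol, a distance of 2.2 kcal/mol, outside the margin; without the 1.7 kcal/mol of the rule the gap is 3.9 kcal/mol.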